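Which bonds have to be made and broken in this step: `C[C:1]#[C:3][CH2:7][N@@+:2](C)(c1cccc([N+](=O)[O-])c1)[O-:5]>>C[C:1](=[C:3]=[CH2:7])[O:5][N:2](C)c1cccc([N+](=O)[O-])c1`?

Start with the labels: C1-O5 has to form and C7-N2 has to break. As drawn, from left to right, this step is a [2,3] shift of propargylamine N-oxides to O-allenyl hydroxylamines.

Now take the two sides in turn, beginning on the left with `C[C:1]#[C:3][CH2:7][N@+:2](C)([O-:5])c1cccc([N+](=O)[O-])c1`. This molecule is an amine oxide: N2 carries a formal plus charge, and O5, the oxygen bonded to it, carries a formal minus charge. N2 bears four different groups, namely O5, a methyl group, an aryl ring with a nitro group meta to N2, and the methylene carbon C7, and the drawing specifies its configuration. C7 is the end of a chain of four carbons. C1-C3 is the triple bond of that chain, and C1 carries the chain's methyl group.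

On the right stands `[CH2:7]=[C:3]=[C:1](C)[O:5][N:2](C)c1cccc([N+](=O)[O-])c1`, a neutral hydroxylamine derivative. O5 is bonded to both N2 and C1, and neither of these two heteroatoms has a formal charge. N2 has three bonded groups here, and the drawing gives it no stereo mark. The carbons C1, C3 and C7 make up an allene. C3-C7 rises to a double bond, and C1-C3, drawn triple on the left, is drawn double on the right. C7 is now a methylene end, bonded to no heteroatom, whereas C1 bears O5 beside its methyl group.

A single level serves throughout, B3LYP-D3(BJ)/def2-SVP in the gas phase, for geometries and harmonic frequencies too; in this class one molecule becomes another; for both reaction energies the reactant side's energy is taken off the product side's: a difference between the reactant and the product, each at its lowest located minimum; ideal gases, 1 atm for each species, 298.15 K: so the free energies are defined; the entropy term is the step's change of entropy times minus the temperature, and entropy that is lost gives that term a plus sign. The correction of this step is -1.7 kcal/mol: its reaction energy is -22.1 kcal/mol in electronic energy and -23.8 kcal/mol in free energy. The entropy term alone comes to -1.1 kcal/mol: as many molecules leave as entered, and what changes is mostly vibration; zero-point energy and thermal enthalpy account for the other -0.6 kcal/mol of the correction. Across all classes, over 17,607 computed steps in which one molecule becomes another (none larger than 26 non-hydrogen atoms), the correction has a median of +0.1 kcal/mol, and four in five lie between -1.6 kcal/mol and +3.1 kcal/mol; a step of an unknown class can go by the rule by the count of molecules: its electronic reaction energy alone, with a margin of 3.0 kcal/mol. The 36 steps counted for this class have their median correction at -1.8 kcal/mol, and four in five of the corrections lie between -2.7 kcal/mol and -1.6 kcal/mol; this step lies inside that range. The class's rule gives a further step's reaction energy in free energy as its electronic reaction energy less 1.8 kcal/mol, and its margin is 0.9 kcal/mol (how far that range reaches from its median: at least four in five of the counted steps stay within that margin); neither margin says how accurate a reaction energy is at this level: each measures the spread of the correction. This step by the count of molecules: -22.1 kcal/mol unchanged, against -23.8 kcal/mol from the calculation, a gap of 1.7 kcal/mol, inside the count's margin of 3.0 kcal/mol. By the class's median, -22.1 kcal/mol less 1.8 kcal/mol, the estimate for this step is -23.9 kcal/mol: a gap of 0.1 kcal/mol to the computed -23.8 kcal/mol, inside the class's margin of 0.9 kcal/mol; here the class's rule comes nearer. This step's electronic reaction energy is better taken from ωB97M-V/def2-TZVP, which on the same geometries gives -16.1 kcal/mol.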